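A: Take the drawn structures. The 2-chlorophenyl member is `C[CH:3](C)[S:7][S@:6](=[O:9])c1ccccc1Cl` and the benzyl member is `C[CH:3](C)[S:7][S@:6](=[O:9])Cc1ccccc1`. Both carry an isopropyl group on S7 and an oxygen, O9, on S6.

B: Where is the group that varies?

A: It stands on S6, an atom that loses its bond to S7. In the 2-chlorophenyl member a ring carbon is bonded directly to S6, and the chlorine sits on the neighbouring ring carbon. In the benzyl member a methylene stands between the ring and S6.

B: Show me the step.

A: For the 2-chlorophenyl member it is drawn as `C[CH:3](C)[S:7][S@@:6](c1ccccc1Cl)=[O:9]>>C[C:3](C)=[S:7].Clc1ccccc1[S:6][OH:9]`. H3-C3 breaks, H3-O9 forms and S7-S6 breaks. C3-S7 rises to a double bond and S6-O9 drops to a single bond. The reacting atoms form a ring of five atoms at the transition state.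

B: What would one expect from the structures alone?

A: The forecaster pictured the part holding S6 and O9 taking on partial negative character at the transition state. It reasoned that a group able to stabilise that charge on S6 would lower the barrier. It expected a ring bonded directly to S6 to do this, with the ortho chlorine adding an inductive pull. It thought the methylene of the benzyl group would keep the ring from communicating with S6 and would act as a mild donor. The forecaster concluded that the 2-chlorophenyl member would have the lower barrier, and it guessed a size for the gap as well. Energies are given in electronic energy at ωB97M-V/def2-TZVP//B3LYP-D3(BJ)/def2-SVP in the gas phase and a barrier is counted from the reactant at its lowest located minimum, unless something else is named. The blind forecast that the 2-chlorophenyl member would have the lower barrier holds: the barrier in electronic energy above the reactant at its lowest located minimum at ωB97M-V/def2-TZVP//B3LYP-D3(BJ)/def2-SVP in the gas phase for the benzyl member, 29.9 kcal/mol, is higher than that for the 2-chlorophenyl member, 28.3 kcal/mol. On the size of the gap, the blind forecast of 2.0 kcal/mol for the gap by which the 2-chlorophenyl member would lie below the other, both barriers taken in electronic energy above the reactant at its lowest located minimum at ωB97M-V/def2-TZVP//B3LYP-D3(BJ)/def2-SVP in the gas phase, came out 0.4 kcal/mol too large, which counts as a hit.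

B: Put the two barriers side by side for me.

A: In the calculation, the barrier in electronic energy above the reactant at its lowest located minimum at ωB97M-V/def2-TZVP//B3LYP-D3(BJ)/def2-SVP in the gas phase of the benzyl member lies 1.6 kcal/mol above that of the 2-chlorophenyl member.

B: Now the transition states. What do the bonds look like in each member?

A: The bond orders are of Wiberg's kind, in the IAO basis and the charges are IAO charges, at B3LYP-D3(BJ)/def2-SVP. For the 2-chlorophenyl member, H3-O9, H3-C3 and S7-S6 are about equally far along at the transition state of the 2-chlorophenyl member.

B: And the benzyl member?

A: There, H3-C3 and H3-O9 are about equally far along at the transition state of the benzyl member.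

B: Where do they stand along the path?

A: The transition state is central in both members.

B: What about the mean progress of the bonds, the charges on the other reacting atoms and the synchronicity?

A: The two members are about the same in the mean share of their change in bond order that the three forming and breaking bonds have made, the charge on H3, the charge on C3, the charge on S7, the charge on O9 and the synchronicity, all at the transition state.

B: Then S6 itself, the atom that bears the group.

A: In the optimised structures, the charge on S6 at the transition state of the benzyl member, 0.65 e, is more negative than that at the transition state of the 2-chlorophenyl member, 0.71 e.

B: Where does each step end?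

A: The calculation finds that the reaction energy in electronic energy between the separate, relaxed molecules of the two sides at ωB97M-V/def2-TZVP//B3LYP-D3(BJ)/def2-SVP in the gas phase for the 2-chlorophenyl member, 14.9 kcal/mol, is lower than that for the benzyl member, 17.5 kcal/mol.

B: And the barriers from the geometry calculation itself?

A: Here the computed result is that the barrier in electronic energy above the reactant at its lowest located minimum at B3LYP-D3(BJ)/def2-SVP in the gas phase for the benzyl member, 18.0 kcal/mol, is higher than that for the 2-chlorophenyl member, 16.4 kcal/mol.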